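The bonds to be made in `COc1ccc([C:1]#[N+:3][S-:8])cc1.C[C:6]#[C:2]Br>>COc1ccc(-[c:1]2[n:3][s:8][c:6](C)[c:2]2Br)cc1` are C1-C2, between two carbons, and S8-C6, between sulfur and carbon. No bond is broken outright, and no atom is lost: the product holds every atom of the two reactants. Two further bonds change in order: C1-N3 and C2-C6 are triple bonds as drawn on the reactant side, and in the product each is a bond of the ring. The reactant `COc1ccc([C:1]#[N+:3][S-:8])cc1` is a nitrile sulfide, a chain of three atoms, C1, N3 and S8. C1 carries the para-methoxyphenyl group, N3 bears a formal positive charge and S8 a formal negative charge. The reactant `C[C:6]#[C:2]Br` is an alkyne whose two triple-bonded carbons differ in their substituents: C6 carries a methyl group and C2 a bromine atom. The two ends of the chain are C1 and S8, and the two alkyne carbons are neighbours, so one new bond at each end of the chain closes a ring. In the drawn product C1 is joined to C2 and S8 to C6. The ring has five atoms: C1, N3, S8, C6 and C2. This is an isothiazole, `COc1ccc(-[c:1]2[n:3][s:8][c:6](C)[c:2]2Br)cc1`, with N3 and S8 still bonded to each other. Its substituents stay where the reactants had them: the para-methoxyphenyl group on C1, the bromine atom on C2 and the methyl group on C6. Bromine therefore ends up next to the carbon bearing the aryl group, and methyl next to sulfur. The formal charges on N3 and S8 of the reactant have no counterpart in the product, which is drawn neutral. C1-C2 and S8-C6 form in the same step.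

Each number in a solvent rests on single points at the gas-phase geometries, in electronic energy at B3LYP-D3(BJ)/def2-SVP, and is set against the gas phase; the barrier is counted from the complex of the two partners; up to 0.5 kcal/mol counts as about the same. The calculation finds a barrier of 17.3 kcal/mol in the gas phase for this step. In acetonitrile the conductor-like model raises the barrier by 1.2 kcal/mol and SMD raises it by 1.0 kcal/mol. In toluene the conductor-like model raises the barrier by 0.6 kcal/mol and SMD raises it by 0.6 kcal/mol. Acetonitrile leaves the barrier 0.6 kcal/mol above where toluene leaves it, both in the conductor-like model. C2 carries the bromine atom and C6 the methyl group in every structure of this step. The charges are IAO charges. As drawn, the labelled atoms are C1, N3 and S8 of the nitrile sulfide and C2 and C6 of the alkyne; at them C1-C2 and S8-C6 form, and C1-N3 and C2-C6 change in bond order. The labelled atoms bear about as much charge, whatever its sign, at the transition state as at the reactant end of the path. Take 100 steps computed alike whose labelled atoms bear about as much charge, signs aside, at the transition state: acetonitrile in the conductor-like model lowers the barrier in 46 of them, leaves it about the same in 36 and raises it in 18; this step is among the 18 with the higher barrier; in SMD acetonitrile raises this step's barrier.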